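`Brc1ccc(-[n:6]2[n:4][n:3][c:1](-c3ccccc3)[n:8]2)cc1`

C1-N3 and N6-N4 are the two bonds to break in `Brc1ccc(-[n:6]2[n:4][n:3][c:1](-c3ccccc3)[n:8]2)cc1>>Brc1ccc([N-:6][N+:8]#[C:1]c2ccccc2)cc1.[N:4]#[N:3]`. As drawn, from left to right, this step is a loss of dinitrogen from a 2,5-disubstituted tetrazole to a nitrile imine. The reactant is one neutral molecule, and its core is a five-membered ring of four nitrogens and one carbon. Going round the ring: N6, N4, N3, C1, N8, and back to N6. Two ring positions carry substituents. C1, the one ring carbon, bears a phenyl group. N6 bears a para-bromophenyl group, with the bromine opposite the ring nitrogen on that benzene ring. N4, N3 and N8 carry nothing beyond their ring neighbours. On one side, N8 alone separates the two substituted positions; on the other side, the pair N4 and N3 separates them. That pair is what leaves. C1-N3 is the ring link from the carbon to the pair, and N6-N4 is the ring link from the aryl-bearing nitrogen to it. Cutting both takes N4 and N3 out of the ring as one unit, still bonded to each other, and N4-N3 ends up as the triple bond of dinitrogen. No bond forms between atoms that were apart in the reactant. The other product is an open chain of N6, N8 and C1. New in it: C1-N8 is drawn as a triple bond, N8 carries a formal positive charge, and N6 carries a formal negative charge beside its para-bromophenyl group. C1 keeps its phenyl group. The two formal charges cancel, and this product is neutral overall.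

Gas phase, electronic energies, barriers from the reactant at its lowest located minimum; the geometries come from B3LYP-D3(BJ)/def2-SVP. This step's barrier reads 38.0 kcal/mol at B3LYP-D3(BJ)/def2-SVP and 34.4 kcal/mol at B3LYP-D3(BJ)/def2-TZVP, a move by -3.6 kcal/mol. In its class, 125 steps computed alike, the same change comes to -3.5 kcal/mol in the median and to between -3.8 kcal/mol and -3.2 kcal/mol in eight of ten: this step lies inside that span. Add the class's median to a barrier at B3LYP-D3(BJ)/def2-SVP: in eight of ten or more of these steps the sum lay within 0.3 kcal/mol of the barrier at B3LYP-D3(BJ)/def2-TZVP; on a next step of the class allow for as much. For this step too the sum came within the allowance: 34.5 kcal/mol, 0.1 kcal/mol from its barrier at B3LYP-D3(BJ)/def2-TZVP.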